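In `C[N:8](C)[C@@:4]1(CC=O)[N:1]=[N:6]1>>C[N:8](C)[C:4]CC=O.[N:1]#[N:6]` the bonds that have to be broken are C4-N1 and C4-N6, and no bond has to be made between atoms that are unbonded on the left of the arrow.

The step drawn here, read from left to right, is a loss of dinitrogen from a diazirine to a carbene.

The reactant, `C[N:8](C)[C:4]1(CC=O)[N:1]=[N:6]1`, is built on a three-membered ring of C4, N1 and N6. Within that ring N1 and N6 are joined by a double bond, and each of these nitrogens has a single bond to C4. C4, the only carbon of the ring, carries no hydrogen; its two remaining positions hold the substituents. One is a dimethylamino group, attached through N8, which bears two methyl groups and no hydrogen. The other is a two-carbon chain: a methylene group bonded directly to C4, with an aldehyde group at the end of the chain. Neither substituent holds a ring, and no atom in the reactant bears a formal charge.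

The change is confined to the ring. When C4-N1 and C4-N6 break, the ring opens and N1 and N6 leave as a separate molecule, `[N:1]#[N:6]`, in which N1-N6 rises to a triple bond. The other product, `C[N:8](C)[C:4]CC=O`, has C4 as a carbene carbon: it now bears two bonds, one to N8 and one to the methylene carbon. N8-C4 is drawn as a single bond on both sides of the arrow. The methyl groups, the methylene group and the aldehyde group are drawn the same on both sides, and neither product carries a formal charge.

Gas phase, electronic energies, barriers from the reactant at its lowest located minimum; the geometries come from B3LYP-D3(BJ)/def2-SVP.

Between B3LYP/def2-SVP and B3LYP-D3(BJ)/def2-SVP this step's barrier moves by -0.3 kcal/mol: from 16.0 kcal/mol to 15.7 kcal/mol.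

Its class, 56 steps computed alike, has a median of -0.2 kcal/mol for that change, with eight of ten from -0.9 kcal/mol to +0.7 kcal/mol: this step lies inside that span.

Between B3LYP/def2-SVP and B3LYP-D3(BJ)/def2-SVP the class's median move is small, -0.2 kcal/mol: on a next step of this class computed alike it is the allowance that counts: 0.9 kcal/mol around the barrier at B3LYP/def2-SVP with the median added, as in eight of ten or more of these steps.

For this step the sum is 15.8 kcal/mol and the barrier at B3LYP-D3(BJ)/def2-SVP 15.7 kcal/mol: 0.1 kcal/mol apart, within the allowance; with nothing added the two barriers lie 0.3 kcal/mol apart; this step is one of the 56 steps counted.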